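The forecaster's first thought on seeing `CC(=O)[CH:8]=[N+:1]=[N-:4].Clc1ccc(C[C:7]#[CH:3])cc1>>CC(=O)[C@H:8]1[N:1]=[N:4][C:7](Cc2ccc(Cl)cc2)=[CH:3]1` was which ends would meet. The step drawn here, read from left to right, is a 1,3-dipolar cycloaddition of a diazo compound to an alkyne. Partner A is `CC(=O)[CH:8]=[N+:1]=[N-:4]`, which bears N1, N4 and C8, and partner B is `[CH:3]#[C:7]Cc1ccc(Cl)cc1`, which bears C3 and C7. What can be read off the drawing before anything else? C8 carries the acetyl group and a hydrogen, N1 stands between C8 and N4, and N4 is the terminal nitrogen. C3 bears a hydrogen, while C7 carries a benzyl group whose ring holds a chlorine. Two bonds form, C8-C3 and N4-C7, while C8-N1 drops to a single bond and C3-C7 drops to a double bond. The new ring of the product holds five atoms: C8, N1, N4, C7 and C3.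

What has to be settled then? The first matter is how the two contacts compare at the saddle point. The forecaster reasoned that C8 was the nucleophilic end of the diazo unit. It reasoned that C3 was the more accessible end of the alkyne because it carried only a hydrogen. The forecaster expected the C8-C3 contact to be the shorter one and the N4-C7 contact to stay longer.

The second matter is the height of the climb. The forecaster argued that the acetyl group would damp the nucleophilicity of C8. It judged the alkyne to be unactivated because the chloroaryl ring stood too remote to polarise the triple bond. It thought that closing the ring and losing the cumulated dipole would strongly favour reaction. The forecaster concluded that the barrier would stand above that of a more reactive pairing but would stay within reach.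

The third matter is the look of the transition state. The forecaster reasoned that the cycloaddition would be strongly exothermic and that the forming bonds would still be long at the saddle point. It concluded that the transition state would resemble the separated reactants and come early.

What does the calculation have to say on each point? On the form of the path, the path runs in one stage. How long is each contact at the saddle point? The optimised structure has a C8-C3 distance of 2.20 Å at the transition state. The forecast of 2.20 Å for C8-C3 proved exactly right, which counts as a hit. The other contact comes to an N4-C7 distance of 2.26 Å. The forecast of 2.45 Å for N4-C7 proved 0.19 Å too long. Is this a genuine saddle point, and what moves in it? The structure has a single imaginary frequency of 499i cm-1. Of the stretching of the two forming bonds in the imaginary mode, C8-C3 makes up 59%.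

What does it cost to reach this geometry? Before any energy can be trusted, its terms must be plain: here the level is ωB97M-V/def2-TZVP//B3LYP-D3(BJ)/def2-SVP in the gas phase, energies are told in electronic energy with zero-point energy and a barrier is measured from the separated molecules, save where something else is named. How is the cost shared between the partners? The electronic distortion energy of partner B at B3LYP-D3(BJ)/def2-SVP in the gas phase, 10.2 kcal/mol, is smaller than that of partner A, 21.5 kcal/mol. Set against those two costs is an electronic interaction energy of -18.0 kcal/mol between the two distorted partners at the transition state at B3LYP-D3(BJ)/def2-SVP in the gas phase. The 21.5 kcal/mol of electronic energy to distort partner A, the 10.2 kcal/mol of electronic energy to distort partner B and the electronic interaction energy of -18.0 kcal/mol between them add up to the barrier of 13.7 kcal/mol in electronic energy above the separated molecules at B3LYP-D3(BJ)/def2-SVP in the gas phase. How high is the climb on the terms named above? The calculation arrives at an 18.5 kcal/mol barrier above the separated molecules, in electronic energy with zero-point energy at ωB97M-V/def2-TZVP//B3LYP-D3(BJ)/def2-SVP in the gas phase. The blind forecast of 20.5 kcal/mol for the barrier in electronic energy with zero-point energy above the separated molecules at ωB97M-V/def2-TZVP//B3LYP-D3(BJ)/def2-SVP in the gas phase proved 2.0 kcal/mol too high, which counts as a hit. Across the whole step there is a -45.8 kcal/mol reaction energy between the separate, relaxed molecules of the two sides, in electronic energy with zero-point energy at ωB97M-V/def2-TZVP//B3LYP-D3(BJ)/def2-SVP in the gas phase.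

Where do the frontier orbitals of the two molecules lie? Partner A has the HOMO of partner A at -6.9 eV at B3LYP-D3(BJ)/def2-SVP and the LUMO of partner A at -2.2 eV at B3LYP-D3(BJ)/def2-SVP. Partner B has the HOMO of partner B at -6.7 eV at B3LYP-D3(BJ)/def2-SVP and the LUMO of partner B at -0.7 eV at B3LYP-D3(BJ)/def2-SVP. Which pairing of the two stands closer? The gap from the HOMO of partner B to the LUMO of partner A at B3LYP-D3(BJ)/def2-SVP, 4.5 eV, is smaller than the gap from the HOMO of partner A to the LUMO of partner B at B3LYP-D3(BJ)/def2-SVP, 6.2 eV.

What has actually changed in the electrons by the saddle point? The terms again come before the answer: bond orders are Wiberg bond orders in the IAO basis and charges are IAO charges, at B3LYP-D3(BJ)/def2-SVP. Between the molecules, partner A has given up 0.04 e of charge at the transition state. And the new bonds? The bond order of C8-C3 at the transition state, 0.32, and that of N4-C7, 0.28, are about the same. What of the bonds already present? The same structure has a C8-N1 bond order of 1.26 at the transition state, a C3-C7 bond order of 2.52 and an N1-N4 bond order of 2.27. How far has each new bond come? C8-C3 has made 31% of its change in bond order, and N4-C7 has made 25% of its change in bond order. The two forming bonds have made 28% of their change in bond order on average, with a synchronicity of 0.89 at the transition state. Where on the path does that put the structure? The blind forecast that the transition state would be early holds: the saddle point is early.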